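Student: What happens when `N[C@@H:7]([OH:8])[CH2:9][CH:4]=O` falls apart into `C=CN` and `O=CO`, and how high is the climb?

Tutor: Let me begin with how a forecaster who saw only the drawings went about it. The forecaster pictured the hydroxyl oxygen O8 leaving C7 with its electron pair and swinging over to the aldehyde carbon C4. It reasoned that the amino group on C7 would support the positive character that should develop on C7 as its bond to oxygen stretches. The forecaster expected that stretch to run ahead of the other changes, so the oxygen should already stand away from C7 at the top of the climb. The forecaster thought that the carbon-carbon bond to the aldehyde carbon would let go only once O8 had attached itself to C4, yet it still guessed a strongly stretched distance for that bond at the saddle point. The forecaster argued that a reorganisation through four centres should be costly in itself, and that separating charges in the absence of any surrounding medium would keep the cost up, while the substituents should soften it. With both breaking bonds pictured as partial, the forecaster expected a central transition state.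

Now the structures themselves, with labels: `N[C@@H:7]([OH:8])[CH2:9][CH:4]=O>>N[CH:7]=[CH2:9].O=[CH:4][OH:8]`. C7 carries the amino group and the hydroxyl oxygen O8. C9 is the methylene carbon between C7 and the aldehyde carbon C4. To reach the products, C4-O8 forms, C9-C4 breaks and C7-O8 breaks, and C7-C9 rises to a double bond. The four atoms C7, O8, C4 and C9 make up the ring of the transition state.

What does the geometry look like at the start? The calculation gives C7-O8 at 1.42 Å at the reactant end of the path and C9-C4 at 1.51 Å. At the saddle point it gives C4-O8 at 1.68 Å and C9-C4 at 1.63 Å and C7-O8 at 2.08 Å at the transition state.

Distances are one way of asking how far each bond has gone; bond orders are another, and here a convention is needed: charges are IAO charges and bond orders are Wiberg bond orders in the IAO basis, at B3LYP-D3(BJ)/def2-SVP. By that count, C7-O8 stands at 72% of its change in bond order at the transition state, while C4-O8 stands at 48% of its change in bond order. For the carbon-carbon bond the calculation finds that C9-C4 stands at 21% of its change in bond order. Side by side, the bond order of C9-C4 at the transition state, 0.79, is larger than that of C7-O8, 0.28. As for the course of the whole event, along the path the bonds change in one stage, and along the path C9-C4 lags behind C7-O8. The calculation also finds that on average the three forming and breaking bonds stand at 47% of their change in bond order at the transition state.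

You also asked about the height. A word on conventions: unless something else is named, an energy here is an electronic energy at ωB97M-V/def2-TZVP on geometries from B3LYP-D3(BJ)/def2-SVP in the gas phase, and a barrier is counted from the minimum at the reactant end of the path. The calculation gives a barrier of 46.5 kcal/mol in electronic energy above the minimum at the reactant end of the path at ωB97M-V/def2-TZVP//B3LYP-D3(BJ)/def2-SVP in the gas phase. For the balance between the two ends it gives a reaction energy of -5.6 kcal/mol in electronic energy between the minima at the two ends of the path at ωB97M-V/def2-TZVP//B3LYP-D3(BJ)/def2-SVP in the gas phase.

That leaves the guesses, one at a time. On the height: the blind forecast of 42.0 kcal/mol for the barrier in electronic energy above the minimum at the reactant end of the path at ωB97M-V/def2-TZVP//B3LYP-D3(BJ)/def2-SVP in the gas phase came out 4.5 kcal/mol too low. On the bond from C7 to oxygen: the blind forecast of 2.00 Å for C7-O8 at the transition state came out 0.08 Å too short, which counts as a hit. On the carbon-carbon bond: the forecast of 2.10 Å for C9-C4 came out 0.47 Å too long. On the position of the saddle point: the blind forecast that the transition state would be central holds: this is a central transition state.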